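Bonds, then. Here is the step: `C[C:8]1=[CH:3][C:2](=O)[C@H:9]1Cc1ccccc1>>C/[C:8]([CH:3]=[C:2]=O)=[CH:9]/Cc1ccccc1`. C2-C9 breaks. C2-C3 rises to a double bond. C8-C9 rises to a double bond. C3-C8 drops to a single bond. C8 carries the methyl group and C9 carries the benzyl group. The reactant has a four-membered ring, and the product has none of that ring left.

As drawn, from left to right, this step is an electrocyclic ring opening of a cyclobutenone to a vinylketene.

One molecule goes in and one molecule comes out, so I have no partner to keep track of. Three things are open. How high is the saddle point? Which kind of energy am I quoting when I name that height? And from which point on the path do I start counting?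

I fix my convention now: unless something else is named, an energy here is an electronic energy at ωB97M-V/def2-TZVP on geometries from B3LYP-D3(BJ)/def2-SVP in the gas phase, and a barrier is counted from the reactant at its lowest located minimum. On that footing, my answer for the height is a barrier in electronic energy above the reactant at its lowest located minimum at ωB97M-V/def2-TZVP//B3LYP-D3(BJ)/def2-SVP in the gas phase that comes to 32.8 kcal/mol.

That number is bare. I take the kinds of energy one at a time and commit to each before the next. Zero-point energy goes on now. I write down a barrier in electronic energy with zero-point energy above the reactant at its lowest located minimum at ωB97M-V/def2-TZVP//B3LYP-D3(BJ)/def2-SVP in the gas phase that comes to 30.9 kcal/mol. Thermal terms are the next stop, and there I have a barrier in enthalpy above the reactant at its lowest located minimum at ωB97M-V/def2-TZVP//B3LYP-D3(BJ)/def2-SVP in the gas phase that comes to 31.1 kcal/mol. Then comes free energy, where the calculation has a barrier in free energy (harmonic, 1 atm) above the reactant at its lowest located minimum at ωB97M-V/def2-TZVP//B3LYP-D3(BJ)/def2-SVP in the gas phase that comes to 30.1 kcal/mol. I change the treatment of the low modes and note a barrier in free energy (low modes after Grimme, 1 atm) above the reactant at its lowest located minimum at ωB97M-V/def2-TZVP//B3LYP-D3(BJ)/def2-SVP in the gas phase that comes to 30.6 kcal/mol.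

One more choice remains. A standard state is the fixed pressure or concentration at which each species is taken to stand when its free energy is quoted. I change it and record a barrier in free energy (harmonic, 1 M) above the reactant at its lowest located minimum at ωB97M-V/def2-TZVP//B3LYP-D3(BJ)/def2-SVP in the gas phase that comes to 30.1 kcal/mol. My last entry in this series is a barrier in free energy (low modes after Grimme, 1 M) above the reactant at its lowest located minimum at ωB97M-V/def2-TZVP//B3LYP-D3(BJ)/def2-SVP in the gas phase that comes to 30.6 kcal/mol.

Now the starting point. Every barrier so far stands on the reactant at its lowest located minimum. The minimum at the reactant end of the path is a starting point of its own. Counting from there, I arrive at a barrier in electronic energy above the minimum at the reactant end of the path at ωB97M-V/def2-TZVP//B3LYP-D3(BJ)/def2-SVP in the gas phase that comes to 32.4 kcal/mol.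

That leaves where the step leads. I find a 2.5 kcal/mol reaction energy in electronic energy between the minima at the two ends of the path at ωB97M-V/def2-TZVP//B3LYP-D3(BJ)/def2-SVP in the gas phase. I also find a 1.0 kcal/mol reaction energy in electronic energy between the minima at the two ends of the path at B3LYP-D3(BJ)/def2-SVP in the gas phase.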